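The ring in which the bonds change has five atoms, and the reaction as drawn shows them: `CC(=O)/[CH:1]=[N+:7](/C)[O-:8].C[C:2]#[C:6]C(F)F>>CC(=O)[C@H:1]1[N:7](C)[O:8][C:6](C(F)F)=[C:2]1C`. As drawn, from left to right, this step is a 1,3-dipolar cycloaddition of a nitrone to an alkyne.

Read the left side from C1. C1 carries the carbonyl group and a hydrogen, and it is double-bonded to N7. N7 carries a methyl group and the positive charge, and it is joined to O8, which bears the negative charge. On the other partner, C2 carries a methyl group, C6 carries the difluoromethyl group, and C2-C6 is a triple bond. In the product the ring is closed: C1-C2 forms and O8-C6 forms. C1-N7 drops to a single bond, and C2-C6 ends as a double bond. The transition state is s-trans: the oxygen of the carbonyl group on C1 lies on the side of its bond to C1 away from the double bond C1-N7.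

How high is the climb to that saddle point? And when a chemist hears one figure for it, which kind of energy and which method stand behind that figure?

Energies are given in electronic energy at ωB97M-V/def2-TZVP//B3LYP-D3(BJ)/def2-SVP in the gas phase and a barrier is counted from the complex of the two partners, unless something else is named. On that basis the step has a 19.0 kcal/mol barrier above the complex of the two partners, in electronic energy at ωB97M-V/def2-TZVP//B3LYP-D3(BJ)/def2-SVP in the gas phase.

The kinds of energy run in a line from there. The first stop along the line is an 18.9 kcal/mol barrier above the complex of the two partners, in electronic energy with zero-point energy at ωB97M-V/def2-TZVP//B3LYP-D3(BJ)/def2-SVP in the gas phase. Next stands an 18.0 kcal/mol barrier above the complex of the two partners, in enthalpy at ωB97M-V/def2-TZVP//B3LYP-D3(BJ)/def2-SVP in the gas phase.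

The next figures need a word on their reference. The standard state says at what concentration each dissolved species is counted.

The harmonic treatment gives a 20.9 kcal/mol barrier above the complex of the two partners, in free energy (harmonic, 1 atm) at ωB97M-V/def2-TZVP//B3LYP-D3(BJ)/def2-SVP in the gas phase. At the other standard state the same treatment gives a 20.9 kcal/mol barrier above the complex of the two partners, in free energy (harmonic, 1 M) at ωB97M-V/def2-TZVP//B3LYP-D3(BJ)/def2-SVP in the gas phase. Handling the low modes separately gives a 20.2 kcal/mol barrier above the complex of the two partners, in free energy (low modes after Grimme, 1 atm) at ωB97M-V/def2-TZVP//B3LYP-D3(BJ)/def2-SVP in the gas phase. The change of standard state then gives a 20.2 kcal/mol barrier above the complex of the two partners, in free energy (low modes after Grimme, 1 M) at ωB97M-V/def2-TZVP//B3LYP-D3(BJ)/def2-SVP in the gas phase.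

Now back to the bare electronic energy, with the geometries kept and the method changed. Level after level on the same structures (the saddle point and the minima on both sides, from B3LYP-D3(BJ)/def2-SVP), the barrier in electronic energy above the complex of the two partners in the gas phase reads 18.4 kcal/mol at B3LYP-D3(BJ)/def2-SVP, 19.9 kcal/mol at B3LYP-D3(BJ)/def2-TZVP, 20.2 kcal/mol at M06-2X/def2-TZVP, 17.2 kcal/mol at PBE0-D3(BJ)/def2-TZVP and 19.0 kcal/mol at ωB97M-V/def2-TZVP.

Set against the geometry's own method, from B3LYP-D3(BJ)/def2-SVP to B3LYP-D3(BJ)/def2-TZVP//B3LYP-D3(BJ)/def2-SVP the barrier, counted from the complex of the two partners, rises by 1.5 kcal/mol; both barriers are in electronic energy in the gas phase. With a change of functional as well, from B3LYP-D3(BJ)/def2-SVP to M06-2X/def2-TZVP//B3LYP-D3(BJ)/def2-SVP the barrier, counted from the complex of the two partners, rises by 1.8 kcal/mol; both barriers are in electronic energy in the gas phase. And with a third functional, from B3LYP-D3(BJ)/def2-SVP to PBE0-D3(BJ)/def2-TZVP//B3LYP-D3(BJ)/def2-SVP the barrier, counted from the complex of the two partners, falls by 1.2 kcal/mol; both barriers are in electronic energy in the gas phase.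

Does a surrounding medium shift the climb? With the first solvent, the barrier, counted from the complex of the two partners, moves by 0.5 kcal/mol on the way from the gas phase into a conductor-like polarizable continuum model of acetonitrile, at B3LYP-D3(BJ)/def2-SVP, in electronic energy: the two values count as about the same. Under the second model of that solvent, the barrier, counted from the complex of the two partners, moves by 0.6 kcal/mol on the way from the gas phase into the SMD (solvation model based on density) continuum model of acetonitrile, at B3LYP-D3(BJ)/def2-SVP, in electronic energy: the two values count as about the same. The other solvent takes the same two models in turn: the barrier, counted from the complex of the two partners, moves by 0.3 kcal/mol on the way from the gas phase into a conductor-like polarizable continuum model of toluene, at B3LYP-D3(BJ)/def2-SVP, in electronic energy: the two values count as about the same. And under its second model, the barrier, counted from the complex of the two partners, moves by 0.6 kcal/mol on the way from the gas phase into the SMD (solvation model based on density) continuum model of toluene, at B3LYP-D3(BJ)/def2-SVP, in electronic energy: the two values count as about the same.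

Where does the step lead?

The path has a reaction energy that comes to -35.0 kcal/mol between the minima at the two ends of the path, in electronic energy at B3LYP-D3(BJ)/def2-SVP in the gas phase.

The step shows a reaction energy that comes to -40.9 kcal/mol between the minima at the two ends of the path, in electronic energy at ωB97M-V/def2-TZVP//B3LYP-D3(BJ)/def2-SVP in the gas phase.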